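Question: how high is the barrier of the step `F/[CH:6]=[CH:2]/[CH:7]=[CH2:3].O=C/[CH:4]=[CH:1]/c1ccco1>>O=C[C@H:4]1[C@H:6](F)[CH:2]=[CH:7][CH2:3][C@@H:1]1c1ccco1`, and how far does that number differ from level to level?

The ring of the reacting atoms at the saddle point has six members, C1, C4, C6, C2, C7 and C3. Two bonds form in it, C3-C1 and C6-C4. C1-C4 drops to a single bond, as do C2-C6 and C3-C7, and C7-C2 rises to a double bond. Fluorine stands on C6, the formyl group on C4 and the furan ring on C1. The step drawn here, read from left to right, is a Diels-Alder reaction. The transition state is exo, with the formyl group s-cis to the C1-C4 double bond.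

The saddle point and the minima on both sides were optimised at B3LYP-D3(BJ)/def2-SVP; every other level in this answer is a single point on those geometries. Two questions remain open. What does each other level do to the barrier, and what does the barrier then come to? And what reaction energy does each level give?

For the energies, what follows is electronic energy at B3LYP-D3(BJ)/def2-SVP in the gas phase wherever nothing else is named, with each barrier counted from the separated molecules. The levels run one functional after another, and one basis set after another within a functional. Under the functional of the geometry, the other basis set comes first. In electronic energy in the gas phase, the change from B3LYP-D3(BJ)/def2-SVP to B3LYP-D3(BJ)/6-31G(d)//B3LYP-D3(BJ)/def2-SVP moves the barrier, counted from the separated molecules, by 0.2 kcal/mol, which counts as about the same. The next functional comes with two basis sets, taken one by one. In electronic energy in the gas phase, the change from B3LYP-D3(BJ)/def2-SVP to M06-2X/6-311+G(d,p)//B3LYP-D3(BJ)/def2-SVP raises the barrier, counted from the separated molecules, by 3.2 kcal/mol. In electronic energy in the gas phase, the change from B3LYP-D3(BJ)/def2-SVP to M06-2X/def2-TZVP//B3LYP-D3(BJ)/def2-SVP raises the barrier, counted from the separated molecules, by 5.4 kcal/mol. The third functional closes the series. In electronic energy in the gas phase, the change from B3LYP-D3(BJ)/def2-SVP to ωB97X-D/6-311+G(d,p)//B3LYP-D3(BJ)/def2-SVP raises the barrier, counted from the separated molecules, by 6.0 kcal/mol.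

Now the barriers themselves, in the same order, with the geometry's own level at the head. On the geometries optimised at B3LYP-D3(BJ)/def2-SVP, the saddle point's and those of the minima on both sides, the barrier in electronic energy above the separated molecules in the gas phase comes to 12.8 kcal/mol at B3LYP-D3(BJ)/def2-SVP, 12.6 kcal/mol at B3LYP-D3(BJ)/6-31G(d), 16.0 kcal/mol at M06-2X/6-311+G(d,p), 18.2 kcal/mol at M06-2X/def2-TZVP and 18.8 kcal/mol at ωB97X-D/6-311+G(d,p).

What does the step yield in energy, from the two reactants to the product `O=C[C@H]1[C@H](F)C=CC[C@@H]1c1ccco1`? The calculation assigns it a -34.7 kcal/mol reaction energy in electronic energy between the separate, relaxed molecules of the two sides at B3LYP-D3(BJ)/def2-SVP in the gas phase. Beside that stands a -34.6 kcal/mol reaction energy in electronic energy between the separate, relaxed molecules of the two sides at B3LYP-D3(BJ)/6-31G(d)//B3LYP-D3(BJ)/def2-SVP in the gas phase. The next functional brings a -39.7 kcal/mol reaction energy in electronic energy between the separate, relaxed molecules of the two sides at M06-2X/6-311+G(d,p)//B3LYP-D3(BJ)/def2-SVP in the gas phase. Its second basis set brings a -36.5 kcal/mol reaction energy in electronic energy between the separate, relaxed molecules of the two sides at M06-2X/def2-TZVP//B3LYP-D3(BJ)/def2-SVP in the gas phase. The series closes with a -39.8 kcal/mol reaction energy in electronic energy between the separate, relaxed molecules of the two sides at ωB97X-D/6-311+G(d,p)//B3LYP-D3(BJ)/def2-SVP in the gas phase.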